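`CC1O[CH:5]1/[C:1](C)=[N:8]\N`

Look with me at two bonds: C5-N8 forms and C5-C1 breaks. That is the whole step, and you can read it straight off the drawing: `CC1O[CH:5]1/[C:1](C)=[N:8]\N>>CC1O[CH:5]1/[N+:8](N)=[C-:1]\C`.

Where does C5 sit at the start? In `CC1O[CH:5]1/[C:1](C)=[N:8]\N` it is a carbon of the three-membered ring that holds the oxygen, and it is bonded to C1. C1 carries a methyl group and is double-bonded to N8, which in turn bears the amino group. And at the end? In `CC1O[CH:5]1/[N+:8](N)=[C-:1]\C` the ring carbon C5 is bonded to N8. The ring with its oxygen is drawn unchanged. N8 is now written with a positive formal charge and C1 with a negative one, and C1 keeps only its methyl group and its double bond to N8. So the ring substituent has moved from one end of the double bond to the other.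

Now you need an energy scale, and you need to know where the structures come from. Here is the convention: the level is B3LYP-D3(BJ)/def2-SVP in the gas phase and the energies are given in electronic energy, unless something else is named; a barrier is counted from the minimum at the reactant end of the path. The saddle point and the minima on both sides were optimised there, and every other level is a single point on those geometries.

How high is the barrier for this migration, and what does each of the other levels make of it? Taking the levels by name, one after another, with the saddle point and the minima on both sides kept as optimised at B3LYP-D3(BJ)/def2-SVP, the barrier in electronic energy above the minimum at the reactant end of the path in the gas phase comes to 99.3 kcal/mol at B3LYP-D3(BJ)/def2-SVP, 99.4 kcal/mol at B3LYP/def2-SVP, 95.7 kcal/mol at M06-2X/def2-TZVP and 94.1 kcal/mol at ωB97M-V/def2-TZVP.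

What about the energy of the product end? The calculation finds a reaction energy of 48.9 kcal/mol in electronic energy between the minima at the two ends of the path at B3LYP-D3(BJ)/def2-SVP in the gas phase. Then you get a reaction energy of 48.9 kcal/mol in electronic energy between the minima at the two ends of the path at B3LYP/def2-SVP//B3LYP-D3(BJ)/def2-SVP in the gas phase. Next comes a reaction energy of 48.7 kcal/mol in electronic energy between the minima at the two ends of the path at M06-2X/def2-TZVP//B3LYP-D3(BJ)/def2-SVP in the gas phase. The remaining level yields a reaction energy of 47.6 kcal/mol in electronic energy between the minima at the two ends of the path at ωB97M-V/def2-TZVP//B3LYP-D3(BJ)/def2-SVP in the gas phase.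

Now the shifts of the barrier against the geometry's own level, in the same order. What does the dispersion term do here? The reply is that at B3LYP-D3(BJ)/def2-SVP, in electronic energy, the D3(BJ) dispersion term moves the barrier, counted from the minimum at the reactant end of the path, by 0.1 kcal/mol, which counts as about the same. For the next level, going from B3LYP-D3(BJ)/def2-SVP to M06-2X/def2-TZVP//B3LYP-D3(BJ)/def2-SVP, in electronic energy in the gas phase, lowers the barrier, counted from the minimum at the reactant end of the path, by 3.6 kcal/mol. And for the remaining one, going from B3LYP-D3(BJ)/def2-SVP to ωB97M-V/def2-TZVP//B3LYP-D3(BJ)/def2-SVP, in electronic energy in the gas phase, lowers the barrier, counted from the minimum at the reactant end of the path, by 5.2 kcal/mol.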